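On seeing these two structures, the forecaster thought of a group transfer that would sacrifice a carbon-carbon single bond. Partner A is `[H]/N=[CH:1]/[CH2:7][NH2:6]`, which bears C1, H6, N6 and C7, and partner B is `C[C:4](N)=[O:3]`, which bears O3 and C4. Take a minute and read the atoms yourself. In partner A, C1 carries a double bond to nitrogen and a single bond to C7, and C7 is joined to N6, which bears H6. In partner B, C4 carries a methyl group, an amino group and a double bond to O3. What has to happen? C7-C1 breaks, C1-C4 forms, N6-H6 breaks and H6-O3 forms. Meanwhile C7-N6 rises to a double bond and C4-O3 drops to a single bond. The reacting atoms form a ring of six atoms at the transition state.

How costly should all that be? The forecaster reasoned that C7-C1 would be a strong single bond and only weakly activated by the amine nitrogen next to it. The forecaster pictured C1 as a poorly stabilised carbanion equivalent on its way to C4. The forecaster argued that the amino group on C4 should damp the pull of the carbonyl carbon. The methyl group there should add further resistance. The forecaster judged that the tetrahedral adduct would be a high-energy species. The whole step should therefore run uphill and be expensive. The forecaster inferred a late transition state from that uphill course. Such a transition state should resemble the products. The new C1-C4 bond should then be fairly well developed. The stretched C7-C1 bond should be slightly longer than that new bond.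

Now you can turn to the calculation and take it one item at a time. What kind of saddle point is this? The calculation locates it with a single imaginary frequency of 1206i cm-1, and along the path the bonds change in one stage. Which atoms carry that motion? H6-O3 makes up 55% of the stretching of the four forming and breaking bonds in the imaginary mode, and N6-H6 makes up 42% of the stretching of the four forming and breaking bonds in the imaginary mode. For the two carbon-carbon bonds, C1-C4 makes up 2% of the stretching of the four forming and breaking bonds in the imaginary mode, and C7-C1 makes up 2% of the stretching of the four forming and breaking bonds in the imaginary mode.

Now the geometry, starting with the bond that forms. The optimised saddle point has C1-C4 measuring 1.90 Å at the transition state, and the path ends with C1-C4 measuring 1.52 Å at the product end of the path. The blind forecast of 2.05 Å for C1-C4 at the transition state came out 0.15 Å too long, which counts as a hit. Next comes the carbon-carbon bond that breaks, where the path opens with C7-C1 measuring 1.51 Å at the reactant end of the path and the saddle point has C7-C1 measuring 2.07 Å at the transition state. The forecast of 2.15 Å for C7-C1 came out 0.08 Å too long, which counts as a hit. And the hydrogen? On the side it leaves, you find N6-H6 measuring 1.03 Å at the reactant end of the path and then N6-H6 measuring 1.21 Å at the transition state. On the side that receives it, you find H6-O3 measuring 1.25 Å and then H6-O3 measuring 0.98 Å at the product end of the path.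

Another convention enters here: the bond orders are of Wiberg's kind, in the IAO basis and the charges are IAO charges. How far has each bond come? The two carbon-carbon bonds show C1-C4 with a bond order of 0.53 at the transition state and C7-C1 with a bond order of 0.39. The two bonds to hydrogen show H6-O3 with a bond order of 0.37 and N6-H6 with a bond order of 0.52. The remaining pair shows C7-N6 with a bond order of 1.52 and C4-O3 with a bond order of 1.26. Put as progress, C1-C4 has made 56% of its change in bond order, and C7-C1 has made 61% of its change in bond order. For the hydrogen, H6-O3 has made 46% of its change in bond order, and N6-H6 has made 47% of its change in bond order. N6-H6 and H6-O3 are about equally far along at the transition state. The four forming and breaking bonds have made 52% of their change in bond order on average at the transition state. The blind forecast that the transition state would be late does not hold: the saddle point is central.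

Which way does charge run? Partner A has given up 0.16 e of charge at the transition state, and partner B has taken up 0.16 e of charge at the transition state. Look at the atoms where the new carbon-carbon bond forms: the path opens with C1 with a charge of 0.05 e at the reactant end of the path, and the saddle point has C1 with a charge of -0.05 e at the transition state. On the other side of that bond you have C4 with a charge of 0.45 e at the reactant end of the path, and then C4 with a charge of 0.38 e at the transition state.

That leaves the energies. What follows is electronic energy at B3LYP-D3(BJ)/def2-SVP in the gas phase wherever nothing else is named, with each barrier counted from the complex of the two partners. Start with the orbitals of the two partners: you have the HOMO of partner A at -6.5 eV and the LUMO of partner B at 0.8 eV, and then the HOMO of partner B at -6.8 eV and the LUMO of partner A at -0.2 eV. The gap from the HOMO of partner B to the LUMO of partner A, 6.5 eV, is smaller than the gap from the HOMO of partner A to the LUMO of partner B, 7.3 eV. What does it take to bend the molecules into this geometry? The bill opens with 79.1 kcal/mol of electronic energy to distort partner A into its transition-state shape at B3LYP-D3(BJ)/def2-SVP in the gas phase. Next on the bill stands 25.7 kcal/mol of electronic energy to distort partner B into its transition-state shape at B3LYP-D3(BJ)/def2-SVP in the gas phase. Against these stands an electronic interaction energy of -41.5 kcal/mol between the two distorted partners at the transition state at B3LYP-D3(BJ)/def2-SVP in the gas phase. The 79.1 kcal/mol of electronic energy to distort partner A, the 25.7 kcal/mol of electronic energy to distort partner B and the electronic interaction energy of -41.5 kcal/mol between them add up to the barrier of 63.3 kcal/mol in electronic energy above the separated molecules at B3LYP-D3(BJ)/def2-SVP in the gas phase. For the step as a whole, the calculation has a 27.4 kcal/mol reaction energy in electronic energy between the minima at the two ends of the path at B3LYP-D3(BJ)/def2-SVP in the gas phase. And how high is the climb from the complex? The answer is a barrier in electronic energy above the complex of the two partners at B3LYP-D3(BJ)/def2-SVP in the gas phase that comes to 73.8 kcal/mol. One caution: in a basis of this size each partner borrows the other's basis functions once the two are close, which lowers the complex and the transition state by a few kcal/mol against the separated molecules (basis-set superposition). The blind forecast of 48.0 kcal/mol for the barrier in electronic energy above the complex of the two partners at B3LYP-D3(BJ)/def2-SVP in the gas phase came out 25.8 kcal/mol too low.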